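The forecaster thought first of a four-membered ring that would fall apart into two cumulated fragments. I start from the same place. The ring is `N=[C:3]1[CH2:7][C:9](=O)[CH2:5]1`. C3 carries the imine nitrogen. C9 carries the carbonyl oxygen. C7 and C5 are the two methylene carbons, and each of them is joined to both C3 and C9. I commit to the bookkeeping. C7-C3 breaks. C5-C9 breaks. C7-C9 rises to a double bond, and that fragment is `C=C=O`. C5-C3 rises to a double bond, and that fragment is `C=C=N`. Four ring atoms, two bonds lost, two fragments.

Now the forecast, which I retell before I look at anything else. The forecaster reasoned that the ring would have to twist on its way apart. It reasoned that two sigma bonds would be given up and only partly repaid by the new pi bonds, so the barrier should be large. On the two breaking bonds, the forecaster argued that the carbonyl carbon would support the developing cumulene better than the imine carbon. C5-C9 was therefore expected to be the more stretched of the two, and C7-C3 was expected to trail it slightly. The forecaster judged that both bonds would be partly elongated at the top of the path, and it concluded that the transition state would be central.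

I go to the geometry. Both bonds start alike: the calculation gives C7-C3 measuring 1.54 Å at the reactant end of the path and C5-C9 measuring 1.54 Å. At the saddle point I find C7-C3 at 2.59 Å and C5-C9 at 1.70 Å at the transition state. I want the same thing in bond orders, and I need a convention for them: the charges are IAO charges and the bond orders are of Wiberg's kind, in the IAO basis, at B3LYP-D3(BJ)/def2-SVP. With that settled, the bond order of C7-C3 at the transition state, 0.20, is smaller than that of C5-C9, 0.68. I check the two bonds that stay in the fragments. The calculation gives a bond order of 1.44 for C7-C9 at the transition state and a bond order of 1.23 for C5-C3. How far along is each breaking bond? C7-C3 has covered 79% of the way to its product bond order. C5-C9 has covered 29% of the way to its product bond order. As for the sequence, along the path C7-C3 changes before C5-C9. I also ask whether anything interrupts the path, and the path has a single stage. The calculation puts a figure on the evenness of the changes, a synchronicity of 0.53 at the transition state.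

I look at the charges next. On the methylene that parts from C3, the calculation gives a charge of -0.36 e on C7 at the reactant end of the path and then a charge of -0.50 e on C7 at the transition state. On the imine carbon it gives a charge of 0.18 e on C3 at the reactant end of the path and then a charge of 0.32 e on C3 at the transition state.

Now the energy. I fix the convention before I quote anything: energies are given in electronic energy at ωB97M-V/def2-TZVP//B3LYP-D3(BJ)/def2-SVP in the gas phase, unless something else is named, and a barrier is counted from the minimum at the reactant end of the path. The climb from the ring comes out as a barrier of 51.6 kcal/mol in electronic energy above the minimum at the reactant end of the path at ωB97M-V/def2-TZVP//B3LYP-D3(BJ)/def2-SVP in the gas phase. I check how it depends on the functional: the same saddle point gives a barrier in electronic energy above the minimum at the reactant end of the path in the gas phase of 47.1 kcal/mol at B3LYP-D3(BJ)/def2-SVP, 49.0 kcal/mol at M06-2X/def2-TZVP and 51.6 kcal/mol at ωB97M-V/def2-TZVP. For the whole step the calculation gives a reaction energy of 25.8 kcal/mol in electronic energy between the minima at the two ends of the path at ωB97M-V/def2-TZVP//B3LYP-D3(BJ)/def2-SVP in the gas phase.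

I go through the guesses one at a time. On the height of the climb: the blind forecast of 42.0 kcal/mol for the barrier in electronic energy above the minimum at the reactant end of the path at ωB97M-V/def2-TZVP//B3LYP-D3(BJ)/def2-SVP in the gas phase came out 9.6 kcal/mol too low. On the bond at the imine carbon: the blind forecast of 2.08 Å for C7-C3 at the transition state came out 0.51 Å too short. On the bond at the carbonyl carbon: the forecast of 2.20 Å for C5-C9 came out 0.50 Å too long. On the place of the saddle point along the path: the blind forecast that the transition state would be central holds: this is a central transition state.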